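Reading `O=[CH:8][O:9]N[C:4](=O)[NH2:5]>>O=[C:4]1N[O:9]1.O=[CH:8][NH2:5]` from the left, C4 is a carbonyl carbon with two nitrogens on it: the free amino nitrogen N5 and another nitrogen that bears one hydrogen and the oxygen O9, while O9 in turn carries the formyl carbon C8, which has its own hydrogen and its own doubly bonded oxygen. Sorted by what happens to the bonds, this step stands with steps that start from one molecule, from two public data sets, recomputed alike, in which likewise a carbon-nitrogen bond forms, a carbon-oxygen bond forms, a carbon-nitrogen bond breaks and a carbon-oxygen bond breaks. The sorting looks at the changing bonds and at which of them share an atom, at nothing beyond in the molecule; the members hold up to 10 non-hydrogen atoms. The reactant `[NH2:5][C:4](=O)N[O:9][CH:8]=O` is an open chain, a urea with a formyloxy group on one of its nitrogens. Four atoms react: C4 and N5 at one end of the chain, O9 and C8 at the other, with the unlabelled nitrogen between C4 and O9. C4-N5 breaks, which frees the amino nitrogen from the carbonyl carbon, and C8-O9 breaks, which frees the formyl carbon from its oxygen. N5-C8 forms and C4-O9 forms. At the saddle point C4, N5, C8 and O9 form a ring of four atoms. The new molecule `O=[C:4]1N[O:9]1` is a three-membered ring of C4, O9 and the unlabelled nitrogen, with C4 as a ring carbonyl carbon; its partner `[NH2:5][CH:8]=O` is formamide, in which N5 now sits on C8 as the amino group of an amide. Barriers from the minimum at the reactant end of the path, in electronic energy, in the gas phase, on geometries optimised at B3LYP-D3(BJ)/def2-SVP. 70.9 kcal/mol at M06-2X/def2-TZVP, 68.8 kcal/mol at ωB97M-V/def2-TZVP: this step's barrier moves by -2.1 kcal/mol between the two. The 107 steps of its class computed alike show -2.1 kcal/mol in the median for that change, eight of ten between -3.6 kcal/mol and -0.8 kcal/mol: this step lies inside that span. With the median of the class added, the barrier at M06-2X/def2-TZVP met the one at ωB97M-V/def2-TZVP within 1.5 kcal/mol in eight of ten or more of the counted steps; the same sum and allowance serve for a next step computed alike. Left as it stands, this step's 70.9 kcal/mol at M06-2X/def2-TZVP lies 2.1 kcal/mol from its barrier at ωB97M-V/def2-TZVP; the class's median added gives a sum of 68.8 kcal/mol, 0.0 kcal/mol away: within the allowance. This step is one of the 107 steps counted.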